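`[CH:1]#[N+:6][NH-:4].O=C1C=CC(=O)N1C[CH:8]=[CH2:3]`

Look at the ring of five atoms in which everything happens: C1, N6 and N4 come from the small partner `[CH:1]#[N+:6][NH-:4]`, and C8 and C3 are the two carbons of the allyl double bond in `O=C1C=CC(=O)N1C[CH:8]=[CH2:3]`. Trace the ring with your finger. C1 is bonded to N6, and N6 to N4. C8 is bonded to C3. What closes the ring? Two new bonds: C1-C8 forms and N4-C3 forms. The bond C8-C3 drops to a single bond, and C1-N6 is drawn triple at the start and double in `O=C1C=CC(=O)N1C[C@@H:8]1[CH:1]=[N:6][NH:4][CH2:3]1`. The imide ring with its own double bond hangs on the methylene group next to C8 and is drawn the same on both sides of the arrow.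

Now you want the barrier of this step. How high is it, and from where do you count? Which number comes out if you keep the geometries and change the method? You will hear several numbers in the next minutes. Fix a convention at the outset: energies are given in electronic energy at ωB97M-V/def2-TZVP//B3LYP-D3(BJ)/def2-SVP in the gas phase, unless something else is named, and a barrier is counted from the separated molecules.

With that settled, the calculation gives a barrier in electronic energy above the separated molecules at ωB97M-V/def2-TZVP//B3LYP-D3(BJ)/def2-SVP in the gas phase that comes to 6.6 kcal/mol.

What about the starting point? Is there another place from which you may count? There is, and from it you find a barrier in electronic energy above the complex of the two partners at ωB97M-V/def2-TZVP//B3LYP-D3(BJ)/def2-SVP in the gas phase that comes to 11.3 kcal/mol. How far apart do the two zeros lie at the method that produced the geometries? There, counted from the complex of the two partners the barrier in electronic energy at B3LYP-D3(BJ)/def2-SVP in the gas phase is 6.7 kcal/mol higher than counted from the separated molecules. One caution: in a basis of this size each partner borrows the other's basis functions once the two are close, which lowers the complex and the transition state by a few kcal/mol against the separated molecules (basis-set superposition).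

Next question: what do other methods say about the same structures? Computed side by side, keeping the structures of the saddle point and of the minima on both sides as B3LYP-D3(BJ)/def2-SVP gave them, the barrier in electronic energy above the separated molecules in the gas phase is 2.6 kcal/mol at B3LYP-D3(BJ)/def2-SVP, 1.3 kcal/mol at B3LYP-D3(BJ)/6-31G(d), 5.6 kcal/mol at B3LYP-D3(BJ)/def2-TZVP, 5.2 kcal/mol at M06-2X/6-311+G(d,p) and 6.6 kcal/mol at ωB97M-V/def2-TZVP.

You can also read each one as a shift against the geometry's own method. For the other double-zeta basis, set against B3LYP-D3(BJ)/def2-SVP, B3LYP-D3(BJ)/6-31G(d)//B3LYP-D3(BJ)/def2-SVP lowers the barrier, counted from the separated molecules, by 1.4 kcal/mol, both in electronic energy in the gas phase. With the same functional in the triple-zeta basis, set against B3LYP-D3(BJ)/def2-SVP, B3LYP-D3(BJ)/def2-TZVP//B3LYP-D3(BJ)/def2-SVP raises the barrier, counted from the separated molecules, by 3.0 kcal/mol, both in electronic energy in the gas phase. And with a change of functional, set against B3LYP-D3(BJ)/def2-SVP, M06-2X/6-311+G(d,p)//B3LYP-D3(BJ)/def2-SVP raises the barrier, counted from the separated molecules, by 2.5 kcal/mol, both in electronic energy in the gas phase.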